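The first thought on seeing these two molecules would go to the sulfur atom. On the board we have `C[S:3]C1=CC(=O)C=CC1=O.C[C:5](=[O:9])[O:6][OH:8]>>C[S@:3](C1=CC(=O)C=CC1=O)=[O:8].C[C:5]([OH:9])=[O:6]`. S3 would be the nucleophile, and it should attack O8 along the axis of the weak O8-O6 bond. The forecaster pictured H8 moving from O8 to the carbonyl oxygen O9 during that attack, so that the leaving fragment would depart as a neutral acid. The forecaster reasoned that this proton shift would lag behind the heavy atoms. H8 should still be attached to O8 at the transition state, and it should only be in contact with O9. The forecaster reasoned that the two conjugated carbonyl groups of the ring would draw the sulfur lone pair partly into the ring. That should make S3 a weaker nucleophile than the sulfur of a simple dialkyl sulfide, and it should raise the barrier. The forecaster thought that the electrophilic peracid oxygen and the weak oxygen-oxygen bond would pull the other way on that barrier. The forecaster concluded that the transition state would be central. The oxygen-oxygen bond and the sulfur-oxygen bond should each stand at the middle of their change, even though the proton should have hardly moved. The forecaster inferred a number for the barrier and two lengths around H8, one for O8-H8 and one for H8-O9.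

The step drawn here, read from left to right, is an oxidation of a sulfide or thiophene at sulfur by a peracid. The barrier is computed for the neutral sulfide and the neutral peracid in the gas phase, so it gives no rate, and this step alone does not show how a sulfide compares with its sulfoxide.

Let us go to the calculation and name the players. Partner A is `C[S:3]C1=CC(=O)C=CC1=O`, which bears S3, and partner B is `C[C:5](=[O:9])[O:6][OH:8]`, which bears H8, C5, O6, O8 and O9. In partner A, S3 bears a methyl group and a carbon of a six-membered ring that carries two carbonyl groups. In partner B, O8 holds H8 and is joined to O6, and O6 is joined to C5, which also carries O9 and a methyl group. On the right of the arrow O8 stands on sulfur, the former H8 stands on O9, and S3-O8 is the new bond.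

We keep the two partners apart for a moment and read their frontier orbitals. The gap from the HOMO of partner A to the LUMO of partner B at B3LYP-D3(BJ)/def2-SVP, 6.3 eV, is larger than the gap from the HOMO of partner B to the LUMO of partner A at B3LYP-D3(BJ)/def2-SVP, 4.3 eV. Now we bring them together and follow the path. The path runs in one stage. What does the step look like in energy? Unless something else is named, barriers are counted from the complex of the two partners and given in electronic energy, in the gas phase, at ωB97M-V/def2-TZVP//B3LYP-D3(BJ)/def2-SVP. Across the whole step we have a -38.1 kcal/mol reaction energy at ωB97M-V/def2-TZVP//B3LYP-D3(BJ)/def2-SVP in the gas phase, in electronic energy, between the minima at the two ends of the path. The climb itself comes out as a 28.8 kcal/mol barrier at ωB97M-V/def2-TZVP//B3LYP-D3(BJ)/def2-SVP in the gas phase, in electronic energy, above the complex of the two partners. The blind forecast of 17.0 kcal/mol for the barrier in electronic energy above the complex of the two partners at ωB97M-V/def2-TZVP//B3LYP-D3(BJ)/def2-SVP in the gas phase turned out 11.8 kcal/mol too low.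

Let us stand at the saddle point, which carries a single imaginary frequency of 372i cm-1. We take the proton to begin with. The bond that H8 is leaving starts with an O8-H8 distance of 0.99 Å at the reactant end of the path and then stands with an O8-H8 distance of 1.03 Å at the transition state. The forecast of 1.02 Å for O8-H8 turned out 0.01 Å too short, which counts as a hit. Across the gap, toward the carbonyl oxygen, the structure has an H8-O9 distance of 1.57 Å. The forecast of 1.65 Å for H8-O9 turned out 0.08 Å too long, which counts as a hit. The finished acid ends with an H8-O9 distance of 1.01 Å at the product end of the path.

Now the heavy atoms on the board. Sulfur and its incoming oxygen stand with an S3-O8 distance of 2.01 Å at the transition state, and the sulfoxide ends with an S3-O8 distance of 1.52 Å at the product end of the path. The peroxide link starts from an O8-O6 distance of 1.43 Å at the reactant end of the path and reaches an O8-O6 distance of 1.91 Å at the transition state.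

Lengths alone leave us wanting a second measure, and we have two more to hand. The bond orders are of Wiberg's kind, in the IAO basis and the charges are IAO charges, at B3LYP-D3(BJ)/def2-SVP. Charge comes to mind at once. Partner A has given up 0.49 e of charge at the transition state. On sulfur we read S3 with a charge of 0.27 e at the reactant end of the path and S3 with a charge of 0.61 e at the transition state. On O6 we read O6 with a charge of -0.16 e at the reactant end of the path and O6 with a charge of -0.37 e at the transition state.

How far has each bond come? At the saddle point we write down an S3-O8 bond order of 0.51 and an O8-O6 bond order of 0.43. In terms of the whole change, S3-O8 stands at 44% of its change in bond order, and O8-O6 stands at 56% of its change in bond order. For the two bonds around the proton, H8-O9 stands at 17% of its change in bond order, and O8-H8 stands at 16% of its change in bond order. Along the path H8-O9 and O8-H8 change together. Beside them, along the path O8-O6 changes before O8-H8. The four forming and breaking bonds have made 33% of their change in bond order on average at the transition state, and the calculation assigns a synchronicity of 0.66 at the transition state. The blind forecast that the transition state would be central does not hold: the transition state is early.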